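`C[Si](C)(C)O[C:8]1=[CH:9]C[CH:7]=[CH:4]1.N#C[C:5]#[CH:2]`

We begin with a ring of six reacting atoms: C9, C8, C4 and C7 from `C[Si](C)(C)O[C:8]1=[CH:9]C[CH:7]=[CH:4]1`, and C5 and C2 from `N#C[C:5]#[CH:2]`. Let us walk round it on the board, one molecule at a time. The first molecule has a five-membered carbon ring, with one double bond between C8 and C9 and another between C4 and C7. C8 bears the trimethylsilyloxy group and is joined to C4, and a methylene carbon links C9 to C7. That methylene carbon is the one ring member we leave out of our count of reacting atoms. The second molecule is a short chain: C2 bears a hydrogen, C5 bears the cyano group, and a triple bond joins them.

The open ends of the diene are C9 and C7, and each of them has to find a partner in the alkyne. Some of the bookkeeping is common to both ways of pairing them. C8-C4 rises to a double bond, C9-C8 drops to a single bond, and C4-C7 drops to a single bond. The bond between C5 and C2 is triple in the reactant and double in the product.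

What differs is the pairing. On the meta path, drawn as `C[Si](C)(C)O[C:8]1=[CH:9]C[CH:7]=[CH:4]1.N#C[C:5]#[CH:2]>>C[Si](C)(C)O[C:8]1=[CH:4][C@@H:7]2C[C@H:9]1[C:5](C#N)=[CH:2]2`, C9-C5 forms and C7-C2 forms. Reading round the ring on this path, we go from C9 to C8, C4, C7, C2 and C5, and back to C9. On the para path, drawn as `C[Si](C)(C)O[C:8]1=[CH:9]C[CH:7]=[CH:4]1.N#C[C:5]#[CH:2]>>C[Si](C)(C)O[C:8]1=[CH:4][C@H:7]2C[C@@H:9]1[CH:2]=[C:5]2C#N`, C9-C2 forms and C7-C5 forms. Here the reading runs from C9 to C8, C4, C7, C5 and C2, and back to C9. The cyano-bearing carbon therefore ends up bonded to C9 in the meta product and to C7 in the para product.

Several questions lie open on the board. What are the two new distances at each transition state? Which of the two new bonds has come further on each path? How high is each barrier, and can we tell the two paths apart by it?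

For any talk of how far a bond has come, the bond orders are of Wiberg's kind, in the IAO basis, at B3LYP-D3(BJ)/def2-SVP.

Take the meta path. Its saddle point shows 2.47 Å for C9-C5 and 2.09 Å for C7-C2 at the meta transition state. Which of these two bonds has come further? At the meta transition state, C7-C2 is further along than C9-C5.

Now we redraw the ring for the para path. The optimised structure has 1.99 Å for C9-C2 and 2.78 Å for C7-C5 at the para transition state. And which bond has come further here? C9-C2 is further along than C7-C5 at the para transition state.

We are ready for energies, and we fix our convention here: the level is ωB97M-V/def2-TZVP//B3LYP-D3(BJ)/def2-SVP in the gas phase, the energies are given in electronic energy and a barrier is counted from the separated molecules, unless something else is named. How high are the two barriers? The barrier in electronic energy above the separated molecules at ωB97M-V/def2-TZVP//B3LYP-D3(BJ)/def2-SVP in the gas phase on the meta path, 15.3 kcal/mol, and that on the para path, 14.7 kcal/mol, are about the same. What gap do we write between them? The barrier in electronic energy above the separated molecules at ωB97M-V/def2-TZVP//B3LYP-D3(BJ)/def2-SVP in the gas phase of the para path and that of the meta path lie 0.6 kcal/mol apart, which counts as about the same. For the verdict, the para path and the meta path lie too close to name a winner.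

What sets the two transition states apart? We start with the progress of the new bonds: the mean share of their change in bond order that the two forming bonds have made at the meta transition state, 31%, and that at the para transition state, 30%, are about the same. Where do the saddle points stand along their paths? The transition state is early in both paths. Next comes the balance between the two new bonds: the synchronicity at the para transition state, 0.47, is smaller than that at the meta transition state, 0.72. What about the two products? The reaction energy in electronic energy between the separate, relaxed molecules of the two sides at ωB97M-V/def2-TZVP//B3LYP-D3(BJ)/def2-SVP in the gas phase on the meta path, -41.2 kcal/mol, and that on the para path, -41.3 kcal/mol, are about the same. Last, we go back to the method that gave us the geometries and read the barriers there: the barrier in electronic energy above the separated molecules at B3LYP-D3(BJ)/def2-SVP in the gas phase on the para path, 7.1 kcal/mol, is lower than that on the meta path, 8.5 kcal/mol.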